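The bonds at issue in `CC(=O)O/[C:7](=[C:2](\C)[N-:1][N+:10]#[C:8]C)[CH3:9]>>CC(=O)O[C:7](/[C:2](C)=[N:1]\[N:10]=[CH:8]\C)=[CH2:9]` are H9-C9, which breaks, and H9-C8, which forms. On the drawing, H9 starts on C9, a methyl carbon attached to C7, and ends on C8, the carbon beyond N10. C7 also carries the oxygen of the ester group and is double-bonded to C2. C2 carries a methyl group and N1. N1 bears a formal negative charge and N10 a formal positive charge, and N10 is triple-bonded to C8, which carries a further methyl group. The hydrogen does not travel alone in the drawing. C9-C7 rises to a double bond. C7-C2 drops to a single bond. C2-N1 rises to a double bond. N10-C8 is drawn triple on the left and double on the right, and both formal charges are gone in the product.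

The step drawn here, read from left to right, is a [1,6] shift of hydrogen from a methyl group, cis to the dipole on the far carbon of the vinyl group, to the nitrile carbon of an N-vinyl nitrile imine, giving an azine. This shift is one of two rival steps of this nitrile imine, and this calculation does not show it to beat the other, ring closure to a 4H-pyrazole.

How high is the saddle point between these two structures? And what becomes of that figure when the level of theory or the medium is varied?

To quote a figure at all, a convention is needed: unless the sentence names something else, read every energy as electronic energy at ωB97M-V/def2-TZVP on geometries from B3LYP-D3(BJ)/def2-SVP in the gas phase and every barrier as measured from the minimum at the reactant end of the path. The transfer of H9 from C9 to C8 meets a 21.6 kcal/mol barrier above the minimum at the reactant end of the path, in electronic energy at ωB97M-V/def2-TZVP//B3LYP-D3(BJ)/def2-SVP in the gas phase.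

What does each level of theory make of the same three structures? With the saddle point and the minima on both sides kept as optimised at B3LYP-D3(BJ)/def2-SVP, the barrier in electronic energy above the minimum at the reactant end of the path in the gas phase comes to 18.6 kcal/mol at B3LYP-D3(BJ)/def2-SVP, 18.2 kcal/mol at B3LYP-D3(BJ)/6-31G(d), 21.9 kcal/mol at M06-2X/6-31G(d), 20.8 kcal/mol at ωB97X-D/6-311+G(d,p) and 21.6 kcal/mol at ωB97M-V/def2-TZVP.

Each of these can be read against the level that supplied the geometries. Staying with the same functional on another basis set, set against B3LYP-D3(BJ)/def2-SVP, B3LYP-D3(BJ)/6-31G(d)//B3LYP-D3(BJ)/def2-SVP moves the barrier, counted from the minimum at the reactant end of the path, by 0.4 kcal/mol: the two values count as about the same; both barriers are in electronic energy in the gas phase. Changing the functional and the basis set at once gives a second comparison: set against B3LYP-D3(BJ)/def2-SVP, M06-2X/6-31G(d)//B3LYP-D3(BJ)/def2-SVP raises the barrier, counted from the minimum at the reactant end of the path, by 3.3 kcal/mol; both barriers are in electronic energy in the gas phase. A third comparison runs the same way: set against B3LYP-D3(BJ)/def2-SVP, ωB97X-D/6-311+G(d,p)//B3LYP-D3(BJ)/def2-SVP raises the barrier, counted from the minimum at the reactant end of the path, by 2.2 kcal/mol; both barriers are in electronic energy in the gas phase.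

What remains is the medium, taken up with two continuum models and two solvents. Going from the gas phase to a conductor-like polarizable continuum model of acetonitrile at B3LYP-D3(BJ)/def2-SVP, in electronic energy, moves the barrier, counted from the minimum at the reactant end of the path, by 0.7 kcal/mol: the two values count as about the same. With the other model of the same solvent, going from the gas phase to the SMD (solvation model based on density) continuum model of acetonitrile at B3LYP-D3(BJ)/def2-SVP, in electronic energy, raises the barrier, counted from the minimum at the reactant end of the path, by 1.1 kcal/mol. The second solvent gets the same pair of treatments: going from the gas phase to a conductor-like polarizable continuum model of toluene at B3LYP-D3(BJ)/def2-SVP, in electronic energy, moves the barrier, counted from the minimum at the reactant end of the path, by 0.4 kcal/mol: the two values count as about the same. In the remaining case, going from the gas phase to the SMD (solvation model based on density) continuum model of toluene at B3LYP-D3(BJ)/def2-SVP, in electronic energy, raises the barrier, counted from the minimum at the reactant end of the path, by 1.1 kcal/mol.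

Where does the step lead, in energy? The step carries a -21.5 kcal/mol reaction energy between the minima at the two ends of the path, in electronic energy at B3LYP-D3(BJ)/def2-SVP in the gas phase. It also carries a -26.8 kcal/mol reaction energy between the minima at the two ends of the path, in electronic energy at ωB97M-V/def2-TZVP//B3LYP-D3(BJ)/def2-SVP in the gas phase.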